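`O=[C:8]1[CH2:6][C@H:7](c2ccc(Br)cc2)[O:4]1`

Both reactions take apart the same ring. Each reactant is a four-membered lactone, and each step ends in carbon dioxide and an aryl-substituted alkene. In the ring, C8 is the carbonyl carbon, O4 the ring oxygen, C6 a methylene carbon and C7 the carbon that carries the aryl group. The step of the 4-bromophenyl member is `O=[C:8]1[CH2:6][C@H:7](c2ccc(Br)cc2)[O:4]1>>O=[C:8]=[O:4].Brc1ccc([CH:7]=[CH2:6])cc1`. Two ring bonds break, C6-C8 and C7-O4, and these two share no atom. The remaining two ring bonds are C6-C7, which rises to a double bond in the alkene, and O4-C8, which rises to a double bond in carbon dioxide.

The two reactions differ in one group. The reactant `O=[C:8]1[CH2:6][C@H:7](c2ccc(Br)cc2)[O:4]1` has a 4-bromophenyl group on C7, and the reactant `CC(=O)c1ccc([C@H:7]2[CH2:6][C:8](=O)[O:4]2)cc1` has a 4-acetylphenyl group there. The aryl ring is therefore bound directly to an atom that loses a bond, while the bromine or the acetyl group stands para to the ring carbon attached to C7, outside the reacting atoms. What does this exchange do to the barrier? Does it alter the way the two ring bonds break? Does it alter the energy of the whole step?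

The barrier comes first. Unless something else is named, an energy here is an electronic energy at ωB97M-V/def2-TZVP on geometries from B3LYP-D3(BJ)/def2-SVP in the gas phase, and a barrier is counted from the reactant at its lowest located minimum. In the calculation, going from the 4-bromophenyl member to the 4-acetylphenyl member raises the barrier in electronic energy above the reactant at its lowest located minimum at ωB97M-V/def2-TZVP//B3LYP-D3(BJ)/def2-SVP in the gas phase by 1.1 kcal/mol, from 39.2 kcal/mol to 40.3 kcal/mol.

Attention now turns to the two transition states. By bond order is meant the Wiberg bond order in the IAO basis, at B3LYP-D3(BJ)/def2-SVP. The exchanged group belongs to the aryl ring on C7, and the bond to examine at that carbon is C7-O4. Its counterpart across the ring is C6-C8. Which of these two has come further in each member? At the transition state of the 4-bromophenyl member, C6-C8 is less advanced than C7-O4. In the other optimised structure, at the transition state of the 4-acetylphenyl member, C7-O4 is further along than C6-C8.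

How long are these two bonds, and what share of its change in bond order has each made? The two members are about the same in the C6-C8 distance, the C7-O4 distance, the share of its change in bond order that C6-C8 has made and the share of its change in bond order that C7-O4 has made, all at the transition state. Where on the path do the saddle points stand? Computed for the pair, the transition state is central in both members.

The step ends with carbon dioxide and the alkene apart from each other. For these separated products, the reaction energy in electronic energy between the separate, relaxed molecules of the two sides at ωB97M-V/def2-TZVP//B3LYP-D3(BJ)/def2-SVP in the gas phase for the 4-bromophenyl member, -10.0 kcal/mol, and that for the 4-acetylphenyl member, -9.9 kcal/mol, are about the same.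

One further pair of barriers comes from the geometry calculations themselves, and there the barrier in electronic energy above the reactant at its lowest located minimum at B3LYP-D3(BJ)/def2-SVP in the gas phase for the 4-bromophenyl member, 32.0 kcal/mol, is lower than that for the 4-acetylphenyl member, 33.3 kcal/mol.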